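I start at the reactant end, with two molecules as drawn: `O=[C:2]=[CH:4]Cl` and `FC(F)C[CH:5]=[O:3]`. I read the chlorine-bearing molecule atom by atom. C2 has a double bond to its terminal oxygen and another to C4. C4 carries the chlorine and one hydrogen. Now the aldehyde. C5 has a double bond to O3, one hydrogen, and a chain: a methylene group leading to a carbon with two fluorines.

Next I look at the other end, `O=[C:2]1[C@H:4](Cl)[C@H:5](CC(F)F)[O:3]1`. This product has a four-membered ring. I walk round it: C2 is bonded to C4, C4 to C5, C5 to O3, and O3 back to C2. Two of those links are new. So C4-C5 forms and C2-O3 forms. The old links stay as single bonds. C4-C2 drops to a single bond, and C5-O3 drops to a single bond. The terminal oxygen keeps its double bond to C2. The chlorine stays on C4, and the chain stays on C5. That is my list of changes, and I commit to it.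

Three things stay open. Where on the path does the transition state lie? How high is it? Do the two new bonds change together or one after the other?

I need my conventions in place now. The level is B3LYP-D3(BJ)/def2-SVP in the gas phase and the energies are given in electronic energy, unless something else is named; a barrier is counted from the complex of the two partners. Charges are IAO charges and bond orders are Wiberg bond orders in the IAO basis.

I go to the transition state. The transition state comes at 44% of the stretch of the path in which the bonds change. I look at the two forming bonds at that spot, C4-C5 and C2-O3. 44% into the stretch of the path in which the bonds change, the electronic energy at B3LYP-D3(BJ)/def2-SVP in the gas phase stands at 23.7 kcal/mol above the complex of the two partners; C4-C5 is 2.51 Å long (bond order 0.30), C2-O3 is 1.57 Å long (0.64). Which of the two new bonds has come further here? At the transition state, C2-O3 is further along than C4-C5. I also want a verdict on the position of this saddle point. Judged by how far the bond changes have come, the transition state is central.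

Now the height, which I note down once. The path itself has a barrier of 23.7 kcal/mol in electronic energy above the complex of the two partners at B3LYP-D3(BJ)/def2-SVP in the gas phase. Right beside it I place a barrier of 27.8 kcal/mol in electronic energy above the complex of the two partners at ωB97M-V/def2-TZVP//B3LYP-D3(BJ)/def2-SVP in the gas phase.

I move on toward the product end. I stop at a point past the saddle and check the same two bonds of the ring. 76% into the stretch of the path in which the bonds change, the electronic energy at B3LYP-D3(BJ)/def2-SVP in the gas phase stands at 11.9 kcal/mol above the complex of the two partners; C4-C5 is 2.04 Å long (bond order 0.72), C2-O3 is 1.41 Å long (0.90).

Now I take the whole path in view. How many stages does it have? The path has a single stage. The last question is the sequence, so I mark where each new bond reaches the middle of its change. C2-O3 reaches half of its change at 36% of the stretch of the path in which the bonds change, and C4-C5 reaches half of its change at 57% of that stretch. I can now settle the sequence of the two bonds. Along the path C2-O3 changes before C4-C5.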